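`[CH:9]#[N+:8][S-:6].C[C:3](C)=[CH:4]CC#N>>C[C:3]1(C)[CH:9]=[N:8][S:6][C@@H:4]1CC#N`

`FC(F)(F)[C:9]#[N+:8][S-:6].C[C:3](C)=[CH:4]CC#N>>C[C:3]1(C)[C:9](C(F)(F)F)=[N:8][S:6][C@H:4]1CC#N`

Taken from left to right as drawn, the one reaction is a 1,3-dipolar cycloaddition of a nitrile sulfide to an alkene and so is the other.

Both reactions start from the same alkene, `C[C:3](C)=[CH:4]CC#N`, whose double bond joins C3, carrying two methyl groups, to C4, carrying one hydrogen and a methylene that bears the cyano group. Beside it on the left-hand side, the hydrogen member has the nitrile sulfide `[CH:9]#[N+:8][S-:6]` and the trifluoromethyl member has `FC(F)(F)[C:9]#[N+:8][S-:6]`; in each, a three-atom chain runs from C9 through N8 to S6, with a triple bond C9-N8, a formal positive charge on N8 and a formal negative charge on S6. The right-hand side of each reaction is one neutral molecule: `C[C:3]1(C)[CH:9]=[N:8][S:6][C@@H:4]1CC#N` for the hydrogen member, `C[C:3]1(C)[C:9](C(F)(F)F)=[N:8][S:6][C@H:4]1CC#N` for the trifluoromethyl member. Its five-membered ring holds C3, C9, N8, S6 and C4. Two bonds form in both reactions, C9-C3 and S6-C4. No bond is gone: C3-C4 drops to a single bond, and C9-N8 is drawn double. The one group that is changed sits on C9: a hydrogen in the hydrogen member, a trifluoromethyl group in the trifluoromethyl member. It stands directly on an atom whose bonds change, on the left-hand side at the end of the chain and on the right-hand side on the ring carbon between C3 and N8.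

The four reaction energies are electronic energies, computed for the gas phase; for both members the reaction energy is taken between the separate, relaxed molecules of the two sides, right-hand side less left-hand side; at neither level is a structure relaxed again: reactants and products stand as optimised at B3LYP-D3(BJ)/def2-SVP; two reaction energies within 1.0 kcal/mol of each other are too close to call; otherwise the more negative one is named as the lower.

The reaction energies at M06-2X/def2-TZVP are -47.3 kcal/mol (the hydrogen member) and -56.0 kcal/mol (the trifluoromethyl member): the trifluoromethyl member is lower in reaction energy by 8.7 kcal/mol.

At ωB97M-V/def2-TZVP the hydrogen member shows a reaction energy of -52.1 kcal/mol, the trifluoromethyl member one of -61.0 kcal/mol; the difference comes to 8.9 kcal/mol, and the lower value belongs to the trifluoromethyl member.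

The difference, the trifluoromethyl member's reaction energy less the hydrogen member's, is what a formal exchange would cost or give: the trifluoromethyl member's reaction forwards together with the hydrogen member's backwards.

As the level changes, the hydrogen member's reaction energy shifts by -4.8 kcal/mol, the trifluoromethyl member's by -5.0 kcal/mol; the difference reads -8.7 kcal/mol at M06-2X/def2-TZVP and -8.9 kcal/mol at ωB97M-V/def2-TZVP and so changes by 0.2 kcal/mol.

The count for this class covers 1,131 pairs built from 621 reactions: the median sizes are 6.0 kcal/mol for the shift of a reaction energy and 0.4 kcal/mol for the change of a difference; in eight pairs out of ten the change stays at 0.8 kcal/mol or less; a lower member is named at M06-2X/def2-TZVP in 890 pairs; at ωB97M-V/def2-TZVP that member stays lower in 823, gives way in none, and the call is too close in 67; that count includes this pair.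

For one more pair from the class, the difference at ωB97M-V/def2-TZVP can be put equal to the one at M06-2X/def2-TZVP, a rule that is off by 0.8 kcal/mol or less eight times out of ten; in 823 of the 890 ranked pairs the lower member stays the same; the 0.4 kcal/mol of a difference compares with 6.0 kcal/mol for a reaction energy on its own: at least double; the counts compare one setting with the other and give no verdict on either level.

For this pair the rule is off by 0.2 kcal/mol, a miss within the 0.8 kcal/mol that covers eight pairs in ten; the ranking is the same both times: the trifluoromethyl member lies lower at M06-2X/def2-TZVP and at ωB97M-V/def2-TZVP.

How often such an estimate holds was counted on some computed cases of the class; for further cases it may hold less often.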